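`C[Si](C)(C)O/[CH:7]=[CH:2]/[CH2:1][S:6][C:5]#[N:4]`

The forecaster judged the silyloxy group on C7 to be the decisive feature of `C[Si](C)(C)O/[CH:7]=[CH:2]/[CH2:1][S:6][C:5]#[N:4]>>C[Si](C)(C)O[C@H:7]([CH:2]=[CH2:1])[N:4]=[C:5]=[S:6]`. As drawn, from left to right, this step is a [3,3]-sigmatropic rearrangement of an allylic cyanate or thiocyanate to an isocyanate or isothiocyanate. Read off the drawing, C7 carries the trimethylsilyloxy group and a double bond to C2, while C1 is a methylene end bonded to S6, and S6 is bonded to the cyano carbon C5. S6-C1 breaks and N4-C7 forms. C2-C7 drops to a single bond and C1-C2 rises to a double bond. In the product, C5 is double-bonded to both N4 and S6, and C7 bears oxygen, nitrogen, the vinyl group and one hydrogen. The atoms C1, C2, C7, N4, C5 and S6 are the ones that have to meet in a ring of six atoms at the transition state.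

The forecaster reasoned that the oxygen on C7 would make the alkene an electron-rich enol ether. It argued that C7 should then be well suited to take up the nitrogen end of the thiocyanate. The same oxygen was thought to stabilize positive charge spreading over the allyl fragment as S6-C1 loosened. The forecaster pictured a partly ionic transition state with some allyl cation and thiocyanate anion in it. The forecaster expected the group on C7 to lower the barrier noticeably against an allyl thiocyanate that lacks it. The forecaster reasoned that the step should run downhill because the isothiocyanate linkage would be the more stable one. Since the step should be exothermic and the group should favour a dissociative cycle, the transition state was expected to come early. The forecaster pictured S6-C1 stretched at that point and N4-C7 still far from its final single-bond length.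

The calculation locates a saddle point with a single imaginary frequency of 157i cm-1. Of the stretching of the two forming and breaking bonds in the imaginary mode, N4-C7 makes up 68%. Start with the sulfur end. The optimised reactant has S6-C1 measuring 1.91 Å at the reactant end of the path. The saddle point has S6-C1 measuring 2.96 Å at the transition state. The forecast of 2.50 Å for S6-C1 turned out 0.46 Å too short. Now the nitrogen end. The optimised product has N4-C7 measuring 1.46 Å at the product end of the path. The saddle point shows N4-C7 measuring 2.16 Å at the transition state. The forecast of 2.20 Å for N4-C7 turned out 0.04 Å too long, which counts as a hit.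

How far has each bond come? By bond order is meant the Wiberg bond order in the IAO basis, by charge the IAO charge, at B3LYP-D3(BJ)/def2-SVP. The two bonds being made and broken appear as N4-C7 with a bond order of 0.27 at the transition state and S6-C1 with a bond order of 0.15. Along the allyl chain the saddle point carries C2-C7 with a bond order of 1.22 and C1-C2 with a bond order of 1.72. Around C5 it carries C5-S6 with a bond order of 1.57 and N4-C5 with a bond order of 2.35. N4-C7 has made 29% of its change in bond order, and S6-C1 has made 83% of its change in bond order. S6-C1 is further along than N4-C7 at the transition state. The two forming and breaking bonds have made 56% of their change in bond order on average at the transition state. The blind forecast that the transition state would be early does not hold: the transition state is central.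

That leaves the energies. Unless something else is named, barriers are counted from the minimum at the reactant end of the path and given in free energy (harmonic, 1 atm), in the gas phase, at ωB97M-V/def2-TZVP//B3LYP-D3(BJ)/def2-SVP. From `C[Si](C)(C)O/C=C/CSC#N` to `C=C[C@H](N=C=S)O[Si](C)(C)C` the calculation gives a -2.4 kcal/mol reaction energy between the minima at the two ends of the path, in free energy (harmonic, 1 atm) at ωB97M-V/def2-TZVP//B3LYP-D3(BJ)/def2-SVP in the gas phase. The barrier in free energy (harmonic, 1 atm) above the minimum at the reactant end of the path in the gas phase, always with the saddle point and the minima on both sides as optimised at B3LYP-D3(BJ)/def2-SVP, comes to 10.2 kcal/mol at B3LYP-D3(BJ)/def2-SVP, 15.8 kcal/mol at M06-2X/6-311+G(d,p), 16.3 kcal/mol at M06-2X/6-31G(d), 17.6 kcal/mol at ωB97X-D/def2-TZVP and 17.8 kcal/mol at ωB97M-V/def2-TZVP. The blind forecast of 22.0 kcal/mol for the barrier in free energy (harmonic, 1 atm) above the minimum at the reactant end of the path at ωB97M-V/def2-TZVP//B3LYP-D3(BJ)/def2-SVP in the gas phase turned out 4.2 kcal/mol too high.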